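The forecaster saw the drawn structures, the bonds that change, the level and the medium; it saw no energy, no distance and no bond order from the calculation. The step as drawn is `CC(=O)OC[CH2:2][c:7]1[n:9][o:6][c:4](=O)[o:8]1>>CC(=O)OC[CH2:2][N:9]=[C:7]=[O:8].O=[C:4]=[O:6]`. The step drawn here, read from left to right, is a loss of carbon dioxide from a dioxazolone to an isocyanate (the Lossen type).

The reactant `CC(=O)OC[CH2:2][c:7]1[n:9][o:6][c:4](=O)[o:8]1` carries a five-membered ring and, on one ring carbon, a chain that ends in an ester group. In the labelled drawing C7 bears C2 and is bonded to N9 and O8 in the ring, while C4 is bonded to O6 and O8 and carries the carbonyl oxygen. N9 is bonded to O6, so the ring runs C7, N9, O6, C4, O8. One bond forms, C2-N9, and three break: C2-C7, N9-O6 and C4-O8. C4 and O6 leave with the carbonyl oxygen as carbon dioxide, `O=C=O`, and C7 ends up between N9 and O8 in `CC(=O)OCCN=C=O`.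

The forecaster reasoned that N9-O6, as the weak bond of the ring, would have to stretch most before the migration could begin. The forecaster reasoned that C2 would slide from C7 across to N9 as N9-O6 stretched, and it pictured C2 roughly bridging C7 and N9. The forecaster expected N9-O6 to be lengthened past a normal length but not severed, and it expected the new bond to C2 to be long still. The forecaster judged that the alkyl group on C7 was neither strongly donating nor conjugating, so it should migrate with only modest assistance. The forecaster argued that two stable fragments with cumulated double bonds would give a large driving force, and it concluded that the transition state should not be late. The forecaster inferred a barrier from the balance between the bond breaking and this product stabilisation, and it pictured the transition state at a roughly central position along the path.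

With that reasoning set out, the calculation can be read item by item, beginning with the saddle point. It connects the two ends of the step, with a single imaginary frequency of 398i cm-1. The path has a single stage.

The geometry of the bond that forms comes next. The C2-N9 bond ends at a C2-N9 distance of 1.44 Å at the product end of the path, and the structure of the transition state has a C2-N9 distance of 2.20 Å at the transition state. The forecast of 2.15 Å for C2-N9 is 0.05 Å shorter than the calculated value and counts as a hit.

The weak ring bond is the next item. The drawn N9-O6 bond starts from an N9-O6 distance of 1.41 Å at the reactant end of the path and stands at an N9-O6 distance of 1.93 Å at the transition state. The forecast of 1.85 Å for N9-O6 is 0.08 Å shorter than the calculated value and counts as a hit.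

Two further distances complete the geometry of the four bonds. For C2-C7 the optimised structures have a C2-C7 distance of 1.48 Å at the reactant end of the path and a C2-C7 distance of 1.57 Å at the transition state. For C4-O8 they have a C4-O8 distance of 1.38 Å at the reactant end of the path and a C4-O8 distance of 2.21 Å at the transition state. The guess that N9-O6 would stretch most does not hold: by the transition state C4-O8 has lengthened more.

For the electronic structure, bond orders are Wiberg bond orders in the IAO basis and charges are IAO charges, at B3LYP-D3(BJ)/def2-SVP. The transition state carries a C2-N9 bond order of 0.15 at the transition state, a C2-C7 bond order of 0.82 and an N9-O6 bond order of 0.35. Beside these stand a C4-O8 bond order of 0.16, a C7-O8 bond order of 1.52 and an O6-C4 bond order of 1.70.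

How far has each of the four bonds come? C2-N9 has covered 14% of the way to its product bond order, and C2-C7 has covered 20% of the way to its product bond order. N9-O6 has covered 65% of the way to its product bond order, and C4-O8 has covered 84% of the way to its product bond order. On average the four forming and breaking bonds stand at 46% of their change in bond order, and the calculation assigns a synchronicity of 0.58 at the transition state. The blind forecast that the transition state would be central holds: this is a central transition state.

Bond by bond, N9-O6 is further along than C2-N9 at the transition state, and at the transition state, C4-O8 is further along than C2-C7. As for the sequence, along the path N9-O6 changes before C2-N9, and along the path C4-O8 changes before C2-C7.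

The charges on the two ring oxygens can be set beside their reactant values. The calculation places -0.30 e on O8 at the reactant end of the path and -0.49 e on O8 at the transition state. For the other oxygen the values are -0.21 e on O6 at the reactant end of the path and -0.29 e on O6 at the transition state.

How does the motion across the saddle point divide among the four bonds? Of the stretching of the four forming and breaking bonds in the imaginary mode, N9-O6 makes up 47%, and of the stretching of the four forming and breaking bonds in the imaginary mode, C4-O8 makes up 35%. Of the stretching of the four forming and breaking bonds in the imaginary mode, C2-N9 makes up 15%, and of the stretching of the four forming and breaking bonds in the imaginary mode, C2-C7 makes up 3%.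

What remains is the energy of the step. Turning to energies, energies are given in electronic energy at ωB97M-V/def2-TZVP//B3LYP-D3(BJ)/def2-SVP in the gas phase, unless something else is named, and a barrier is counted from the minimum at the reactant end of the path. For the overall change the calculation reports a reaction energy in electronic energy between the minima at the two ends of the path at ωB97M-V/def2-TZVP//B3LYP-D3(BJ)/def2-SVP in the gas phase that comes to -41.9 kcal/mol.

How high is the saddle point above the reactant? In the calculation, the barrier in electronic energy above the minimum at the reactant end of the path in the gas phase, always with the saddle point and the minima on both sides as optimised at B3LYP-D3(BJ)/def2-SVP, comes to 38.9 kcal/mol at B3LYP-D3(BJ)/def2-SVP, 46.5 kcal/mol at M06-2X/def2-TZVP, 46.1 kcal/mol at ωB97X-D/def2-SVP, 43.6 kcal/mol at ωB97X-D/def2-TZVP and 42.7 kcal/mol at ωB97M-V/def2-TZVP. The blind forecast of 33.0 kcal/mol for the barrier in electronic energy above the minimum at the reactant end of the path at ωB97M-V/def2-TZVP//B3LYP-D3(BJ)/def2-SVP in the gas phase lies 9.7 kcal/mol under the calculated value.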